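On seeing `C[C:3](C)([CH:9]=O)/[CH:4]=[CH:8]\O` beside `C[C:3](C)=[CH:4][CH:8](O)[CH:9]=O`, the forecaster thought of a shift of the formyl group from one end of a three-carbon unit to the other. As drawn, C9 is the formyl carbon and sits on C3, a carbon that also bears two methyl groups. C3 is joined to C4, and C4 is doubly bonded to C8, the carbon that carries the hydroxyl group. In the step C3-C9 breaks and C8-C9 forms. In the same step C3-C4 rises to a double bond and C8-C4 drops to a single bond. The hydroxyl group stays on C8, which in the product stands next to the aldehyde.

The forecaster reasoned that a thermal shift of a carbon group across such a unit would have no easy path. It thought that the carbonyl of the migrating group could take up electron density from the double bond in a four-centre arrangement, and that the oxygen on C8 would push density toward C8 as the new bond closes. The forecaster judged that both effects should bring the barrier down relative to a plain hydrocarbon shift. The forecaster argued that a carbon-carbon single bond would be given up with only weak compensation from the new one, so that the cost should remain large. The forecaster pictured both partial bonds as long, and it expected the forming one to be the longer of the two. The forecaster reasoned that the bond lost and the bond made are of one type and that the energy change would be moderate, so the saddle point should lie near the middle of the path.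

In the optimised saddle point the reacting atoms C3, C4, C8 and C9 form a ring of four atoms, and the structure has a single imaginary frequency of 477i cm-1. The new bond appears there with a C8-C9 distance of 2.06 Å at the transition state. The forecast of 2.25 Å for C8-C9 was 0.19 Å too long. The old bond to the formyl carbon shows a C3-C9 distance of 2.13 Å. For this contact, the forecast of 2.10 Å for C3-C9 was 0.03 Å too short, which counts as a hit.

How far have the bonds come at this point? For what comes next, the charges are IAO charges and the bond orders are of Wiberg's kind, in the IAO basis. By that count C3-C9 has made 66% of its change in bond order at the transition state, while C8-C9 has made 36% of its change in bond order. Over the pair, the two forming and breaking bonds have made 51% of their change in bond order on average. On where the saddle point lies, the blind forecast that the transition state would be central holds: this is a central transition state.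

There remains the height of the climb. As a convention, barriers are counted from the minimum at the reactant end of the path; unless something else is named they are given in electronic energy, in the gas phase, at B3LYP-D3(BJ)/def2-SVP. The calculation gives a 54.3 kcal/mol barrier in electronic energy above the minimum at the reactant end of the path at B3LYP-D3(BJ)/def2-SVP in the gas phase. Against this figure, the blind forecast of 38.0 kcal/mol for the barrier in electronic energy above the minimum at the reactant end of the path at B3LYP-D3(BJ)/def2-SVP in the gas phase was 16.3 kcal/mol too low.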